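`CS[C@@H:8]1[CH:3]=[CH:5][CH2:9]1`

Which of the bonds C8-C9, C8-C3, C5-C9 and C3-C5 are made and which are broken in `CS[C@@H:8]1[CH:3]=[CH:5][CH2:9]1>>CS/[CH:8]=[CH:3]/[CH:5]=[CH2:9]`?

The step drawn here, read from left to right, is an electrocyclic ring opening of a cyclobutene.

What is the reactant? It is `CS[C@@H:8]1[CH:3]=[CH:5][CH2:9]1`, a four-membered carbon ring. Going round the ring, the atoms are C8, C3, C5 and C9, and C9 closes back onto C8. C3 and C5 share the ring's double bond, and each of them carries one hydrogen. C9 is a methylene carbon with two hydrogens.

What sits on C8? This atom is the stereocentre of the molecule. It bears one hydrogen and a methylthio group, attached through sulfur. The sulfur carries a methyl group on its other side. No bond to sulfur stands among those that change, and the group stays on C8 throughout.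

Which bond is broken? C8-C9 breaks. This is the single bond between the substituted ring carbon and the methylene carbon, and its loss opens the ring. No new connection between atoms forms anywhere in the step. The other three changes are changes of order between atoms that stay bonded.

What is new in the product? The product `CS/[CH:8]=[CH:3]/[CH:5]=[CH2:9]` is an open chain with no ring. C8-C3 rises to a double bond, C5-C9 rises to a double bond, and C3-C5 drops to a single bond between them. C8 now bears the methylthio group and one hydrogen, and it is no longer a stereocentre. C9 is a terminal methylene carbon. As drawn, the sulfur and C5 stand trans across C8-C3.

B3LYP-D3(BJ)/def2-SVP, gas phase, for energies, geometries and harmonic frequencies alike; in this class one molecule passes through the saddle point, and both barriers count from the reactant at its lowest located minimum.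

Vibrations keep half a quantum each even at absolute zero: the zero-point energy; its change on the way to the saddle point goes into the barrier.

A correction of -1.8 kcal/mol leads from 27.2 kcal/mol in electronic energy to 25.4 kcal/mol with zero-point energy.

208 reactions counted for the class: a median correction of -1.8 kcal/mol, four in five between -2.1 kcal/mol and -1.6 kcal/mol.

For a further reaction of the class: its electronic barrier less 1.8 kcal/mol, margin 0.3 kcal/mol: enough in at least four of five counted reactions.

For this reaction the median correction gives 25.4 kcal/mol, the computed barrier 25.4 kcal/mol: a gap of 0.0 kcal/mol, inside the margin.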